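The bonds to be made can be read from `C[C:1]([CH:8]=[CH2:6])=[CH2:2].c1cncc(C[CH:7]=[O:5])c1>>C[C:1]1=[CH:8][CH2:6][C@@H:7](Cc2cccnc2)[O:5][CH2:2]1`: C6-C7 forms and C2-O5 forms. What else has to change in the drawing? C7-O5 drops to a single bond, C1-C2 drops to a single bond and C6-C8 drops to a single bond, while C8-C1 rises to a double bond. The methyl group stays on C1, and a methylene links C7 to the pyridine ring. In the drawn product, C1, C2, O5, C7, C6 and C8 make a ring of six atoms. The step drawn here, read from left to right, is a hetero-Diels-Alder reaction of a diene with a heterodienophile.

A sceptic asks next what any energy for this step rests on. Which structure stands between the two sides? The saddle point was optimised at B3LYP-D3(BJ)/def2-SVP in gas phase, along with the minima on both sides; at the saddle point the reacting atoms form a ring of six atoms, and the shape is endo. Every other level here is a single point on those geometries.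

How high is the saddle point, how much energy separates the two sides, and do these answers depend on the level? Throughout, unless the sentence names something else, read every energy as electronic energy at B3LYP-D3(BJ)/def2-SVP in the gas phase and every barrier as measured from the separated molecules. For the saddle point, the calculation finds a barrier of 17.2 kcal/mol at B3LYP-D3(BJ)/def2-SVP in the gas phase, in electronic energy, above the separated molecules. Between the two sides stands a reaction energy of -29.4 kcal/mol at B3LYP-D3(BJ)/def2-SVP in the gas phase, in electronic energy, between the separate, relaxed molecules of the two sides.

What do the same structures yield elsewhere? Take M06-2X/6-311+G(d,p) next. A single point on the saddle point yields a barrier of 22.4 kcal/mol at M06-2X/6-311+G(d,p)//B3LYP-D3(BJ)/def2-SVP in the gas phase, in electronic energy, above the separated molecules. How large is the shift? From B3LYP-D3(BJ)/def2-SVP to M06-2X/6-311+G(d,p)//B3LYP-D3(BJ)/def2-SVP the barrier, counted from the separated molecules, rises by 5.2 kcal/mol; both barriers are in electronic energy in the gas phase. And what of the two sides? Here the single points come to a reaction energy of -30.7 kcal/mol at M06-2X/6-311+G(d,p)//B3LYP-D3(BJ)/def2-SVP in the gas phase, in electronic energy, between the separate, relaxed molecules of the two sides.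

One level remains to be questioned, ωB97M-V/def2-TZVP. Its single point on the saddle point comes to a barrier of 24.0 kcal/mol at ωB97M-V/def2-TZVP//B3LYP-D3(BJ)/def2-SVP in the gas phase, in electronic energy, above the separated molecules. What is the shift against the geometry's own level? From B3LYP-D3(BJ)/def2-SVP to ωB97M-V/def2-TZVP//B3LYP-D3(BJ)/def2-SVP the barrier, counted from the separated molecules, rises by 6.8 kcal/mol; both barriers are in electronic energy in the gas phase. The two sides still have to be checked, and their balance comes to a reaction energy of -29.7 kcal/mol at ωB97M-V/def2-TZVP//B3LYP-D3(BJ)/def2-SVP in the gas phase, in electronic energy, between the separate, relaxed molecules of the two sides.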